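The one bond that has to be made in `CC[C:4]#[N+:2][CH-:6]/[CH:5]=[N:1]/C>>CC[c:4]1[n:2][cH:6][cH:5][n:1]1C` is C4-N1, and no bond is drawn as broken outright. The step drawn here, read from left to right, is a ring closure of a C-imidoyl nitrile ylide to an imidazole. The reactant is an open chain of five atoms, running C4, N2, C6, C5, N1, and its two ends are the atoms to be joined. C4 carries the ethyl group and is triply bonded to N2, which bears the formal positive charge. C6 carries one hydrogen and the formal negative charge, and it is singly bonded to N2 and to C5. C5 carries one hydrogen and is doubly bonded to N1, which carries the methyl group. Drawn with localised bonds, C4-N2 drops to a double bond, C5-N1 drops to a single bond and C6-C5 rises to a double bond. The product is an uncharged five-membered ring closed by the new C4-N1 bond, and N1 now bears C4, C5 and the methyl group. In the steps of this class one molecule passes through the saddle point; either barrier is a height above the reactant at its lowest located minimum; energies, harmonic frequencies and geometries are from B3LYP-D3(BJ)/def2-SVP, the gas ideal, 1 atm, 298.15 K. To reach a free energy of activation the electronic barrier is corrected for zero-point energy, for thermal enthalpy and, through minus the temperature times its change, for entropy. For this step the calculation gives 2.1 kcal/mol in electronic energy and 3.1 kcal/mol in free energy: its correction is +1.0 kcal/mol. A lone molecule gives up neither its translation nor much of its rotation on the way up, so the entropy term stays small: +1.7 kcal/mol. In the 77 steps counted for this class the median correction is +0.6 kcal/mol, four in five from +0.1 kcal/mol to +1.2 kcal/mol; this step's correction lies inside that range. For a further step of the class: its electronic barrier plus 0.6 kcal/mol, margin 0.6 kcal/mol: enough in at least four of five counted steps. The rule's answer for this step is 2.7 kcal/mol, the calculated barrier 3.1 kcal/mol; they part by 0.4 kcal/mol: inside the margin.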